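Question: for the fragmentation `[H]/N=[C:7](\N)[N:3](O)[C:9](=C)[NH2:8]>>N=[C:7](N)[NH2:8].C=[C:9]=[N:3]O`, how does the computed barrier differ among the levels applied to one set of optimised geometries?

Answer. The bonds change in a ring of four atoms at the saddle point, made up of N3, C7, N8 and C9. Read the reactant `[H]/N=[C:7](\N)[N:3](O)[C:9](=C)[NH2:8]` around that ring. N3 carries the hydroxyl group and is bonded to both carbons, C7 and C9. C7 is the carbon of the amidine part, with an imine nitrogen and an amino group of its own. C9 bears a terminal methylene group and the amino nitrogen N8. What is missing in the reactant is a link between C7 and N8. In the step, C7-N8 forms, N3-C7 breaks and C9-N8 breaks, while N3-C9 rises to a double bond. The amino group thus passes from C9 to C7. C7 ends with three nitrogen neighbours in `N=C(N)N`, and C9 keeps its methylene group and N3 in the cumulated fragment `C=C=NO`.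

The saddle point and the minima on both sides of it were optimised at B3LYP-D3(BJ)/def2-SVP in the gas phase. Every other level enters as a single point on those geometries. Two questions are open. What does leaving the geometry's own level do to the barrier of this four-atom exchange? And how high is the barrier at each level?

A convention for the energies comes before any of them: what follows is electronic energy at B3LYP-D3(BJ)/def2-SVP in the gas phase wherever nothing else is named, with each barrier counted from the minimum at the reactant end of the path.

The shifts are taken in the order of the levels' names, beginning with the same level stripped of its dispersion term. For that comparison, at B3LYP-D3(BJ)/def2-SVP, in electronic energy, the D3(BJ) dispersion term moves the barrier, counted from the minimum at the reactant end of the path, by 0.9 kcal/mol, which counts as about the same. Next comes the second level, which also has another basis set: in electronic energy in the gas phase, the change from B3LYP-D3(BJ)/def2-SVP to M06-2X/def2-TZVP//B3LYP-D3(BJ)/def2-SVP lowers the barrier, counted from the minimum at the reactant end of the path, by 1.9 kcal/mol. For the third level, in electronic energy in the gas phase, the change from B3LYP-D3(BJ)/def2-SVP to ωB97M-V/def2-TZVP//B3LYP-D3(BJ)/def2-SVP lowers the barrier, counted from the minimum at the reactant end of the path, by 3.2 kcal/mol.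

Now the barriers themselves, in one line for this saddle point: on the geometries optimised at B3LYP-D3(BJ)/def2-SVP, the saddle point's and those of the minima on both sides, the barrier in electronic energy above the minimum at the reactant end of the path in the gas phase comes to 69.7 kcal/mol at B3LYP-D3(BJ)/def2-SVP, 70.6 kcal/mol at B3LYP/def2-SVP, 67.8 kcal/mol at M06-2X/def2-TZVP and 66.4 kcal/mol at ωB97M-V/def2-TZVP.

The reaction energies between the two ends of the path remain, in the same order. At the geometry's own level the fragmentation has a reaction energy of 14.2 kcal/mol in electronic energy between the minima at the two ends of the path at B3LYP-D3(BJ)/def2-SVP in the gas phase. Leaving out the dispersion term, the calculation gives a reaction energy of 10.9 kcal/mol in electronic energy between the minima at the two ends of the path at B3LYP/def2-SVP//B3LYP-D3(BJ)/def2-SVP in the gas phase. The second level yields a reaction energy of 15.1 kcal/mol in electronic energy between the minima at the two ends of the path at M06-2X/def2-TZVP//B3LYP-D3(BJ)/def2-SVP in the gas phase. The third level ends the series with a reaction energy of 15.2 kcal/mol in electronic energy between the minima at the two ends of the path at ωB97M-V/def2-TZVP//B3LYP-D3(BJ)/def2-SVP in the gas phase.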